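Two bonds have to go in `COC(=O)[C@:5]12C[C@H](C(N)=O)[C@H:2]([CH:6]=[CH:1]1)[O:3][C:8]2=O>>COC(=O)[C:5]1=[CH:1][CH:6]=[CH:2][C@@H](C(N)=O)C1.O=[C:8]=[O:3]`: C5-C8 and C2-O3. No pair of atoms that stands apart on the left is joined on the right.

As drawn, from left to right, this step is a retro-Diels-Alder loss of carbon dioxide from the bicyclic adduct of a 2-pyrone and an alkene.

The left side is one molecule, a bicycle with C5 and C2 as its bridgehead carbons and three bridges of two atoms each between them. One bridge is the alkene C1-C6, with C1 bonded to C5 and C6 bonded to C2. The second is the lactone unit, with C8 bonded to C5, O3 bonded to C2, and a carbonyl oxygen on C8. The third is a methylene group on C5 and, next to it, a ring carbon that bears a carboxamide group and is bonded to C2. C5 carries a methyl ester group as its fourth substituent, and C2, C1 and C6 carry one hydrogen each.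

The right side has two molecules. One is carbon dioxide, built from C8, O3 and the carbonyl oxygen that C8 held on the left, and here O3-C8 rises to a double bond. The other is a six-membered carbocycle with the rest of the atoms. In that ring C5-C1 rises to a double bond, C6-C2 rises to a double bond, and C1-C6 drops to a single bond. That leaves a diene running from C5 through C1 and C6 to C2, with the methyl ester group directly on its end at C5.

The comparison is of electronic energies in the gas phase; both levels are run on one set of geometries, from B3LYP-D3(BJ)/def2-SVP; a reaction energy is the difference between the separate, relaxed molecules of the two sides.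

From B3LYP/def2-SVP to B3LYP-D3(BJ)/def2-SVP this step's reaction energy goes from -15.3 kcal/mol to -9.0 kcal/mol: the reaction energy shifts by +6.3 kcal/mol.

Within the class, over 384 counted steps, the shift has a median of +6.2 kcal/mol, eight of ten from +5.5 kcal/mol to +7.2 kcal/mol; this step is among those counted and lies inside that span.

With a further step of this class in hand, the reaction energy at B3LYP-D3(BJ)/def2-SVP is estimated as the one at B3LYP/def2-SVP plus 6.2 kcal/mol, allowing 1.0 kcal/mol (how far that span reaches from its median); the margin is on the shift between the two levels alone, not on how accurate either level is.

For this step the rule yields -15.3 kcal/mol plus 6.2 kcal/mol, that is -9.1 kcal/mol; at B3LYP-D3(BJ)/def2-SVP the calculation gives -9.0 kcal/mol; the two values lie 0.1 kcal/mol apart, inside the margin.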